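A: Here is the step: `[Au+:2]<-1(<-[C:3](#[C:4]1C)c1cccc(C(C)(C(=[O:6])Nc2cnc3ccccc3c2)C)c1[NH2:7])<-[C:5]1N(C(=C(C)N1C)C)C>>[Au:2](<-[C:5]1N(C)C(C)=C(N1C)C)[C:3]1=[C:4](C)[NH2+:7]c2c(C(C(=[O:6])Nc3cc4c(cccc4)nc3)(C)C)cccc21`. Which groups sit next to Au2?

B: At the start Au2 bears a tetramethyl imidazolylidene carbene. Beside it, the alkyne C3-C4 sits on the metal, with C3 on the aryl ring and C4 carrying a methyl group. That ring also bears the amine N7 and a side chain ending in a quinolinyl amide.

A: How do I read the drawing?

B: An arrow in the drawing shows a ligand atom that lends electrons to the metal, and neighbouring carbons with arrows are held side-on as one unit.

A: What does the step do?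

B: The step is the attack of an ortho heteroatom on an aryl alkyne bound to gold. In the drawing C4-N7 forms while Au2-C4 breaks.

A: And the method?

B: A neural network potential named OrbMol v2 gave both geometries and energies. The whole is a cation with one charge, treated without a counterion.

A: The forecaster was given the drawing, the kind of step, the method and a note on the starting form, and no number. The forecaster reasoned that the strongly donating carbene held the alkyne firmly on the cationic gold and activated it less than a weaker ligand would, which pointed to a somewhat taller barrier. It mistakenly read the alkyne, which starts out bound about evenly through both carbons, as already slipped towards C3, and took that to favour attack at C4, with the metal sliding fully onto C3 as N7 came in. The endo closure looked somewhat strained, and N7 seemed a modest nucleophile, crowded by the quaternary carbon beside it. That same side chain brought O6 near the hydrogens on N7, and the forecaster counted on a growing hydrogen bond to ease the barrier and especially to stabilise the product. The forecaster reasoned that, with no base present in the gas phase, the charge stayed on N7, and it judged that the new sigma bond was paid for with a pi bond, part of the metal's hold and the aniline conjugation, which promised only a mild release of energy. It expected such a step to pass through a somewhat early saddle point.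

B: What did the calculation find?

A: OrbMol v2 was fitted to ωB97M-V/def2-TZVPD; a small network taught at this level on like steps corrected its electronic energies. The electronic energies hold no zero-point energy. Counting starts at the starting form, with gas-phase electronic energy. The path passes through a saddle point 14.1 kcal/mol above the start. The barrier belongs to one starting conformer. The guess for the barrier, 12.0 kcal/mol, came out 2.1 kcal/mol too low. The second minimum sits 10.3 kcal/mol below the first. On end minus start the forecaster offered -7.0 kcal/mol, which is 3.3 kcal/mol too high.

B: How does the new bond form along the path?

A: C4-N7 runs from 2.27 Å at the top of the barrier to 1.50 Å in the final form. The guess for C4-N7 in the transition structure, 2.08 Å, came out 0.19 Å too short.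

B: And the metal's hold on the alkyne?

A: In the starting form Au2-C4 is 2.24 Å, at the top of the barrier 2.68 Å, in the final form 3.05 Å. The guess for Au2-C4 in the transition structure, 2.75 Å, ended up 0.07 Å too long. In the starting form Au2-C3 is 2.26 Å, at the top of the barrier 2.09 Å, in the final form 2.05 Å.

B: What of the alkyne itself?

A: C3-C4 goes from 1.23 Å through 1.26 Å at the top of the barrier to 1.34 Å. The angle Au2-C3-C4 moves from 73° through 103° at the top of the barrier to 127°.

B: And the carbene?

A: Au2-C5 measures 2.03 Å at the top of the barrier, against 2.04 Å in the starting form and 2.05 Å in the final form. The angle C5-Au2-C3 is 175° both at the top of the barrier and in the final form.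

B: And the amide oxygen O6?

A: The distance H7···O6 passes from 2.2 Å in the starting form to 2.1 Å at the top of the barrier and to 1.9 Å in the final form.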